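`COc1ccc[n:4][c:8]1[N:3]=[N+:1]=[N-:6]>>COc1ccc[n:4]2[c:8]1[n:3][n:1][n:6]2`

`CCc1ccc[n:4][c:8]1[N:3]=[N+:1]=[N-:6]>>CCc1ccc[n:4]2[c:8]1[n:3][n:1][n:6]2`

Each of the two reactions drawn here, read from left to right, is an azide-tetrazole ring closure.

What stays the same in both reactions is the working end of the molecule. The methoxy member and the ethyl member each start from a pyridine ring with an azide chain on the ring carbon C8, right beside the ring nitrogen N4. The chain runs N3, N1, N6: N3 sits on C8, N1 is the middle nitrogen with the formal plus charge, and N6 is the terminal nitrogen with the formal minus charge. The terminal nitrogen N6 bonds to the ring nitrogen N4, so N4-N6 forms and closes the new ring. No bond breaks as drawn. C8-N3, a single bond in the drawn azide, gains double-bond character. The one change between the members is the group on the other ring neighbour of C8: a methoxy group, bound through oxygen, in the methoxy member, and an ethyl group, bound through carbon, in the ethyl member. That group stands next to C8, on a ring carbon that carries no label. Each product is a fused bicycle: a five-membered ring of four nitrogens and one carbon, sharing an edge with the original six-membered ring, with the group still in its place.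

Either member's barrier starts from the reactant at its lowest located minimum; both levels use one set of geometries, optimised at B3LYP-D3(BJ)/def2-SVP; at 1.0 kcal/mol or less a gap counts as too close to call; the numbers compared are electronic energies in the gas phase.

For the methoxy member the barrier at M06-2X/def2-TZVP is 24.3 kcal/mol, for the ethyl member it is 22.7 kcal/mol, a gap of 1.6 kcal/mol with the ethyl member as the lower.

The methoxy member's barrier stands at 20.9 kcal/mol and the ethyl member's at 19.3 kcal/mol at ωB97M-V/def2-TZVP, a gap of 1.6 kcal/mol with the ethyl member as the lower.

From M06-2X/def2-TZVP to ωB97M-V/def2-TZVP the methoxy member's barrier moves by -3.4 kcal/mol and the ethyl member's by -3.4 kcal/mol: taken as the ethyl member's barrier less the methoxy member's, the gap is -1.6 kcal/mol before the change and after, the same to the tenth.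

Among 424 counted pairs that 368 reactions of the class form, barriers move by 3.5 kcal/mol in the median, gaps by 0.1 kcal/mol, each taken without its sign; in eight of ten pairs the gap moves by 0.1 kcal/mol at most; of the 58 pairs whose gap is called at M06-2X/def2-TZVP, the order at ωB97M-V/def2-TZVP is the same in 51, the reverse in none and too close to call in 7; this pair is one of those counted.

Where a further pair of the class comes in, take the gap at M06-2X/def2-TZVP as the estimate of the gap at ωB97M-V/def2-TZVP, usually to within 0.1 kcal/mol; a single barrier is another matter: its median move, 3.5 kcal/mol, is at least twice the gap's, 0.1 kcal/mol; how true either level is lies outside these numbers.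

This pair's gap moves by 0.0 kcal/mol, within the allowance of 0.1 kcal/mol; the order of the two holds, with the ethyl member the lower at M06-2X/def2-TZVP as at ωB97M-V/def2-TZVP.

How often such an estimate holds was counted on some computed cases of the class; for further cases it may hold less often.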